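Which bonds have to be made and broken in `COC(=O)[C:5](=[CH2:9])[CH2:2][O:4][C:3](SC)=[S:7]>>COC(=O)[C:5]([CH2:9][S:7][C:3](SC)=[O:4])=[CH2:2]`? S7-C9 forms and O4-C2 breaks. One new bond joins the sulfur S7 to the methylene carbon C9, and one old bond between the oxygen O4 and the methylene carbon C2 is lost.

The step drawn here, read from left to right, is a concerted [3,3] rearrangement of an O-allylic thiono compound to the S-allylic thiolo compound.

What is the molecule at the start? The reactant, `[CH2:9]=[C:5]([CH2:2][O:4][C:3](=[S:7])SC)C(=O)OC`, has a three-carbon allyl unit, C2, C5 and C9, with a carbon-carbon double bond between C5 and C9. Its saturated end, C2, is tied to O4, and O4 is tied to C3. C3 carries S7 as a double-bonded sulfur and also carries a methylthio group.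

What is the molecule at the end? The product, `[CH2:2]=[C:5]([CH2:9][S:7][C:3](=[O:4])SC)C(=O)OC`, has the same three carbons with the double bond between C2 and C5. Its saturated end is now C9, which is tied to S7. S7 is tied to C3, and C3 now carries O4 as a carbonyl oxygen, with the methylthio group still in place.

What else has to change between those two drawings? C3-O4 rises to a double bond, and S7-C3 drops to a single bond. In the allyl unit, C2-C5 rises to a double bond, and C5-C9 drops to a single bond.

What does the step bear at its reacting atoms? C5, the middle carbon of the allyl unit, has a methyl ester group as its substituent and carries no hydrogen. C2 and C9, the two ends of that unit, each carry two hydrogens and no other substituent. C3 has no hydrogen either: its three neighbours are O4, S7 and the sulfur of the methylthio group.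

What shape do the reacting atoms take at the saddle point? There S7, C3, O4, C2, C5 and C9 form a ring of six atoms, and the shape is a boat: they lie roughly as in the boat form of cyclohexane, and not as in its chair form.

At B3LYP-D3(BJ)/def2-SVP in the gas phase: electronic energies, counted from the minimum at the reactant end of the path; a bond's progress is the share made of its change in Wiberg bond order between the path's two ends. This step's barrier is 20.3 kcal/mol and its reaction energy -14.2 kcal/mol. The saddle point has S7-C9 at 2.48 Å (bond order 0.38) and O4-C2 at 1.83 Å (bond order 0.47).

At the saddle point the two forming and breaking bonds have come 43% of their way on the mean; its class, 205 steps computed alike, has a median of 42%, with eight of ten from 40% to 44%: this step lies at the upper edge of that span, within a point of its end. These steps split at their median reaction energy, -11.7 kcal/mol: the more downhill half has its saddle points at a median of 41%, the other half at 43%: 2 points apart, the more downhill half the less far along, but step by step the tie is weak (a correlation of +0.47 between reaction energy and progress; under +0.50): in this class the two halves do not part clearly; this step is of the more downhill half. Three classes computed alike, in the order of their median reaction energies, each with that median and with the median of how far the bonds have come at its saddle points: a ring closure of an N-imidoyl nitrile imine to a 4H-1,2,4-triazole, 39 steps: -50.8 kcal/mol, 11%; this step's class, 205 steps: -11.7 kcal/mol, 42%; a selenoxide syn elimination, 78 steps: -6.5 kcal/mol, 46%. Of every 100 steps of this step's class 0 have the bond in S7-C9's place further along at the saddle point, 77 the one in O4-C2's place, and in 23 the two are level or no call can be made; for this step no call can be made. Within 2 points of the median of this step's class: there lie eight of ten or more of its steps, and so much a next step of the class has to allow for.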